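`CC(=O)[N:4](C)[CH:9]=[CH2:7]`

Look for the bonds to be made and broken among N4, C7 and C9 as you read this reaction: `CC(=O)[N:4](C)[CH:9]=[CH2:7]>>CC(=O)[N@@+:4]1(C)[CH2:7][CH-:9]1`. In this step, as in every member of its class, a carbon-nitrogen bond forms and a carbon-carbon double bond becomes a single bond; the members are steps that start from one molecule, all from a public data set and recomputed here. In the steps of one class the same bonds change and the same ones share an atom; the members have at most 10 non-hydrogen atoms.

What molecule do you start from? It is an amide, and its nitrogen N4 carries three groups: an acetyl group, a methyl group and a vinyl group attached through C9. Within that vinyl group, C9 bears one hydrogen, and C7, the methylene end, bears two. The drawing holds no ring and no formal charge.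

Which bond is new? N4-C7 forms, joining the nitrogen to the terminal carbon of the vinyl group. What happens to the double bond? C9-C7 drops to a single bond. Does any bond break in the drawing? None does, and no atom leaves.

What do you have at the end? You have one molecule again, now with a three-membered ring of one nitrogen and two carbons. N4 now bears four bonds to carbon and a formal positive charge. C9 bears one hydrogen and a formal negative charge.

B3LYP-D3(BJ)/def2-SVP, gas phase, for energies, geometries and harmonic frequencies alike; in this class one molecule passes through the saddle point, and both barriers count from the minimum at the reactant end of the path. No vibration is ever at rest; what all of them keep at absolute zero is the zero-point energy, and its change enters the barrier. This step's barrier is 89.2 kcal/mol in electronic energy and 87.1 kcal/mol with zero-point energy: a correction of -2.1 kcal/mol. -2.0 kcal/mol is the median correction over 77 of the class's steps, and -2.7 kcal/mol to -1.3 kcal/mol holds four in five of them; the step told here lies inside that range. To estimate a further step of this class, take 2.0 kcal/mol off its electronic barrier and expect to be within 0.7 kcal/mol, as for at least four in five counted steps. For this step the median correction gives 87.2 kcal/mol, the computed barrier 87.1 kcal/mol: a gap of 0.1 kcal/mol, inside the margin.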